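Here is the step: `CC(C)[C@H]1Cc2o/c(=N\c3ccc(F)cc3)sc2[C:6](=[O:1])C1.[IrH+:7]<-1<-2<-3<-45(<-[cH]6[cH-]4[cH]3[cH]2[cH]61)<-[NH2:4]CC[N:3]5S(c1ccc(cc1)C)(=O)=O>>CC(C)[C@H]1Cc2o/c(=N\c3ccc(F)cc3)sc2[C@H:6]([OH:1])C1.[Ir+:7]<-1<-2<-3<-45(<-[cH]6[cH-]1[cH]4[cH]2[cH]36)[NH:4]CC[N:3]5S(c1ccc(C)cc1)(=O)=O`

Start at the isopropyl group, which sits on a six-membered carbon ring. That ring is fused to a five-membered ring holding an oxygen and a sulfur, and the carbon between them carries an imine nitrogen with a para-fluorophenyl group on it. The ketone carbon C6, with O1 on it, belongs to the six-membered ring and is bonded to the ring carbon that holds the sulfur. Now cross to the other partner and go from its tolyl group through the sulfonyl to N3, along the ethylene bridge to N4 with its H4, and on to Ir7, which carries H7. At the start Ir7 bears cyclopentadienyl and a tosylated ethylenediamine. Note the bookkeeping: the whole is neutral, as the charges drawn on the metal and on its ring cancel. What happens here is the reduction of a carbonyl group by an iridium hydride and the amine bound beside it. In the drawing C6-H7 and O1-H4 form while Ir7-H7 and N4-H4 break. Both energies and geometries were computed with a neural network potential, OrbMol v2. At the start and at the end the two drawn molecules form one complex.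

The forecaster was given the drawing, the kind of step, the method and a note on the starting form, and no number. The forecaster took the hydride as a fairly good donor on a metal that plain cyclopentadienyl pushed only weakly, and read the tosyl group as cutting the donation of the diamine while making the proton on N4 more acidic. It reasoned that this pointed to a concerted, outer-sphere, six-membered transfer, with H7 reaching C6 ahead of H4 reaching O1, and the proton staying near N4 or being shared late. It judged the ketone only mildly electrophilic, taking the fused ring to feed electron density from its oxygen and sulfur into the carbonyl (mistakenly for the sulfur, as only the oxygen is placed to do so by resonance), and it reasoned that reduction gave that conjugation up, which pushed both barrier and reaction energy above those of a simple aryl ketone. It also reasoned that the same donation made O1 a better acceptor for the proton on N4, that the fused ring and the cyclopentadienyl ring offered a mild attractive contact, and that the remote isopropyl group counted for little. Starting from the bound complex, the forecaster settled on a moderate barrier. The forecaster judged the step uphill, as the metal gave up its hydride and the substrate its conjugation, with a hydrogen bond from the new hydroxyl to the amido nitrogen paying some of that back. It reasoned that an uphill step implied a somewhat late saddle point.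

Now for what came out. OrbMol v2 imitates ωB97M-V/def2-TZVPD, and a small network trained at this level on like steps corrected the electronic energies. Electronic energies hold no zero-point energy, and a hydrogen moves in this step. Barriers count from the first minimum, as gas-phase electronic energy. The step passes over a saddle point 26.2 kcal/mol above the start. Only one starting arrangement and conformer of the partners was followed. The guess for the barrier, 12.0 kcal/mol, was 14.2 kcal/mol too low. Counted from the start, the final form is 10.4 kcal/mol higher. For end minus start the guess was 6.0 kcal/mol, 4.4 kcal/mol too low. The other steps of the cycle were not calculated.

On to the shape of the top. At the saddle point the hydride lies nearer to carbon than to the metal but still bridges both, and the proton is on the move. Take the hydride first. Ir7-H7 moves from 1.59 Å at the outset to 1.94 Å at the top. The guess for Ir7-H7 in the transition state, 1.76 Å, ended up 0.18 Å too short. Then its new partner. At the top C6-H7 is 1.23 Å, at the finish 1.09 Å. For C6-H7 in the transition state the guess stood at 1.52 Å, 0.29 Å too long. The proton comes next. At the outset N4-H4 is 1.02 Å, at the top 1.19 Å. O1-H4 is 0.97 Å at the finish. The saddle-point length of O1-H4 is left out, as the method fixes it less well. The rest of the frame follows along. O1-C6 is 1.33 Å at the top, against 1.22 Å at the outset and 1.42 Å at the finish. Ir7-N4 passes from 2.14 Å at the outset to 2.08 Å at the top and to 1.93 Å at the finish, and Ir7-N3 passes from 2.11 Å at the outset to 2.08 Å at the top and to 2.03 Å at the finish. The angle Ir7-H7-C6 is 149° at the top, and the angle N4-H4-O1 measures 167° at the top. In the arrangement computed, the aromatic ring on C6 faces the ring ligand of Ir7.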